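Notes to self on the pyrazole valence isomerization, `C[c:9]1[nH][n:2][cH:4][c:6]1N>>C[C@:9]12N[N:2]1[CH:4]=[C:6]2N`. Start with what sits where. C9 carries the methyl group and is bonded to the ring nitrogen that bears hydrogen. C6, next to C9, carries the amino group. C4 carries only hydrogen and links C6 to N2. N2 has no substituent outside the ring and is bonded to the nitrogen bearing hydrogen. So C9 and N2 are both neighbours of that nitrogen, on opposite sides of it.

Nothing leaves in this step. The bond C9-N2 forms across the five-membered ring. That cuts the ring of `C[c:9]1[nH][n:2][cH:4][c:6]1N` into two small fused rings in `C[C@:9]12N[N:2]1[CH:4]=[C:6]2N`: a three-membered ring made of C9, N2 and the nitrogen bearing hydrogen, and a four-membered ring made of C9, C6, C4 and N2. As drawn, C9-C6 drops to a single bond and C6-C4 rises to a double bond. As drawn, C4-N2 drops to a single bond. C9 ends with four single bonds.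

What would one expect from the structures alone? The forecaster reasoned that two tiny fused rings would make the product costly. It reasoned that the cyclic delocalization of the reactant would have to be given up entirely. The forecaster thought the methyl and amino groups would give no help to the closure. It reasoned that a thermal closure of this kind would also be disfavoured by its orbitals, so it expected the barrier to be very large. The forecaster argued that a product lying so high should pull the transition state toward itself, so it expected a late one. It pictured ring closure and bond formation as a single continuous motion, which should leave no intermediate plateau.

Now along the path. Conventions for these notes: what follows is electronic energy at B3LYP-D3(BJ)/def2-SVP in the gas phase wherever nothing else is named, with each barrier counted from the minimum at the reactant end of the path. Also, by bond order is meant the Wiberg bond order in the IAO basis, by charge the IAO charge.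

The thing to watch is the distance across the ring between C9 and N2. At the reactant end of the bond-changing stretch, 1% into the stretch of the path in which the bonds change, the electronic energy at B3LYP-D3(BJ)/def2-SVP in the gas phase stands at 106.6 kcal/mol above the minimum at the reactant end of the path; C9-N2 is 1.98 Å long (bond order 0.22).

Where does the top sit? The calculation puts it close by: the transition state lies at 19% of the stretch of the path in which the bonds change. On the position, the blind forecast that the transition state would be late does not hold: judged by how far the bond changes have come, the transition state is early.

How high is it? The calculation gives a barrier of 109.9 kcal/mol in electronic energy above the minimum at the reactant end of the path at B3LYP-D3(BJ)/def2-SVP in the gas phase. On the same geometries it gives a barrier of 104.3 kcal/mol in electronic energy above the minimum at the reactant end of the path at ωB97M-V/def2-TZVP//B3LYP-D3(BJ)/def2-SVP in the gas phase. On the height, the blind forecast of 95.0 kcal/mol for the barrier in electronic energy above the minimum at the reactant end of the path at B3LYP-D3(BJ)/def2-SVP in the gas phase came out 14.9 kcal/mol too low.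

Next, look at the same contact toward the product end. There, 80% into the stretch of the path in which the bonds change, the electronic energy at B3LYP-D3(BJ)/def2-SVP in the gas phase stands at 93.7 kcal/mol above the minimum at the reactant end of the path; C9-N2 is 1.63 Å long (bond order 0.86).

Last question, how many stages the path has: the blind forecast that the path would run in one stage holds: the path runs in one stage.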